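In the step `C[O:1][C:8](C)(O)[CH2:6][NH:7]C>>C[O:1][CH2:6][C:8](C)(O)[NH:7]C`, C8 carries the methoxy oxygen O1, a hydroxyl group and a methyl group, and the neighbouring methylene carbon C6 carries the methylamino nitrogen N7. The bond between the two carbons is untouched. C8-O1 and C6-N7 break, C8-N7 and C6-O1 form, and the methoxy oxygen and the methylamino nitrogen trade places across the two carbons.

From the structures one would expect the two carbons to play different parts. The forecaster reasoned that loss of O1 from C8 would leave a cation stabilized by the hydroxyl oxygen and the methyl group, whereas C6 would have no comparable help. The forecaster expected the C8-O1 bond to stretch first, with N7 swinging over to bridge both carbons. Only then would O1 move onto C6 and push C6-N7 apart. The path should run in two stages under one transition state: cleavage of C8-O1 with nitrogen bridging, then transfer of O1 with rupture of C6-N7. The forecaster reasoned that stabilization at C8 and help from the amine would lower the barrier of this exchange. The forecaster inferred a central transition state, with one bond largely gone and the new ones partly made.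

Turning to the calculation, energies are given in electronic energy at B3LYP-D3(BJ)/def2-SVP in the gas phase, unless something else is named, and a barrier is counted from the minimum at the reactant end of the path. For the bonds, the bond orders are of Wiberg's kind, in the IAO basis and the charges are IAO charges.

At C8 the attention goes to C8-O1 and C8-N7: 48% into the stretch of the path in which the bonds change, the electronic energy at B3LYP-D3(BJ)/def2-SVP in the gas phase stands at 82.5 kcal/mol above the minimum at the reactant end of the path; C8-N7 is 1.87 Å long (bond order 0.37), C6-O1 is 2.30 Å long (0.07), C8-O1 is 2.33 Å long (0.20), C6-N7 is 1.53 Å long (0.85).

Where does the transition state lie? The transition state comes at 60% of the stretch of the path in which the bonds change. As to its position, the blind forecast that the transition state would be central holds: judged by how far the bond changes have come at the transition state, 51% on average (under 40% early, over 60% late), the transition state is central; the per cent of the stretch says where it lies on the way, which is another measure.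

How high does the path reach there? The calculation gives a barrier in electronic energy above the minimum at the reactant end of the path at ωB97M-V/def2-TZVP//B3LYP-D3(BJ)/def2-SVP in the gas phase that comes to 88.4 kcal/mol. Beside it stands a barrier in electronic energy above the minimum at the reactant end of the path at B3LYP-D3(BJ)/def2-SVP in the gas phase that comes to 87.3 kcal/mol. The blind forecast of 45.0 kcal/mol for the barrier in electronic energy above the minimum at the reactant end of the path at B3LYP-D3(BJ)/def2-SVP in the gas phase lies 42.3 kcal/mol under the calculated value.

Do the four bonds change together or one after the other? Along the path C8-N7 lags behind C8-O1. Along the path C6-O1 lags behind C8-O1, and along the path C8-N7 changes before C6-O1. In figures for the two bonds that break, C8-O1 reaches half of its change at 29% of the stretch of the path in which the bonds change, and C6-N7 reaches half of its change at 69% of that stretch. The blind forecast that C8-O1 would change before C6-N7 along the path holds: along the path C6-N7 lags behind C8-O1. For the overall form of the path, the forecast that the path would run in two stages does not hold: the path has a single stage.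

At C6 the bonds to read are C6-O1 and C6-N7: 76% into the stretch of the path in which the bonds change, the electronic energy at B3LYP-D3(BJ)/def2-SVP in the gas phase stands at 75.6 kcal/mol above the minimum at the reactant end of the path; C8-N7 is 1.61 Å long (bond order 0.79), C6-O1 is 1.97 Å long (0.48), C8-O1 is 2.49 Å long (0.02), C6-N7 is 1.84 Å long (0.40).

At 76% of that stretch the path is not yet at its end: the energy there lies 67.0 kcal/mol above the minimum at the product end of the path. The step as a whole carries an 8.6 kcal/mol reaction energy in electronic energy between the minima at the two ends of the path at B3LYP-D3(BJ)/def2-SVP in the gas phase.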